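`C[S@@:3](=[N:1]S(=O)(=O)c1ccoc1)[C:4](C)(C)[CH3:5]`

Which bonds have to be made and broken? Look at H5-N1, H5-C5 and C4-S3 in the reaction as drawn: `C[S@@:3](=[N:1]S(=O)(=O)c1ccoc1)[C:4](C)(C)[CH3:5]>>C[S:3][NH:1]S(=O)(=O)c1ccoc1.C[C:4](C)=[CH2:5]`. As drawn, from left to right, this step is a syn elimination of a sulfilimine over five centres, the nitrogen taking the beta hydrogen, giving an alkene and a sulfenamide. What do you start from? The reactant is a single molecule, the sulfilimine. Its sulfur, S3, has three partners: a methyl group, C4 and N1, with the sulfur-nitrogen bond drawn double. S3 is drawn as a stereocentre. N1 carries a sulfonyl group, whose own sulfur has two oxygens drawn double and is bound to a carbon of a furan ring, a five-membered ring with one oxygen. That ring carbon stands one atom away from the ring oxygen. C4 is bonded to S3, to two methyl groups and to C5, and C5 bears H5 along with two further hydrogens. What has to happen at these atoms? H5 leaves C5 and passes to N1: H5-N1 forms and H5-C5 breaks. C4-S3 breaks in the same step, and C5-C4 rises to a double bond. The sulfur-nitrogen bond is drawn single on the product side. What comes out? Two molecules. In the sulfenamide, S3 is bonded to its methyl group and to N1, and N1 bears the former H5 and the sulfonyl group. The drawing marks no stereocentre at S3 there. In the alkene, C4 is bonded to two methyl groups and double-bonded to C5, a methylene end. Each barrier stands above the reactant at its lowest located minimum; a solvent model enters by single points alone, on the geometries optimised in the gas phase; every barrier here is an electronic energy at B3LYP-D3(BJ)/def2-SVP. In the gas phase this step's barrier is 17.7 kcal/mol; in a conductor-like polarizable continuum model of toluene it is 19.5 kcal/mol: a change of +1.8 kcal/mol. Looking at all 75 counted steps of this class, the median of the shifts is +1.7 kcal/mol, and +0.7 kcal/mol to +2.5 kcal/mol is the span of eight in ten; this step is one of the counted; it lies within that span. With a further step of the class in view, its barrier in the gas phase plus 1.7 kcal/mol stands for the one in the conductor-like model of toluene, plus or minus 1.0 kcal/mol, the span's greatest distance from the median; what the margin covers is the shift's spread among the counted steps, not a model's error; with 1.0 kcal/mol of margin on 1.7 kcal/mol, eight cases of ten share the sign of the shift, while its size runs from +0.7 kcal/mol to +2.5 kcal/mol. With this step's own numbers the rule reads 17.7 kcal/mol plus 1.7 kcal/mol, or 19.4 kcal/mol, and the calculation in the conductor-like model of toluene has 19.5 kcal/mol, a distance of 0.1 kcal/mol, inside the margin; had nothing been added, 1.8 kcal/mol would lie between the two. B3LYP-D3(BJ)/def2-SVP puts this step's gas-phase barrier too low: on the same geometries ωB97M-V/def2-TZVP gives 31.0 kcal/mol.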